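The bonds to make and to break are what I look for in this drawing: `O=c1o[cH:8][cH:2][cH:3][cH:7]1.C[C:4](C1CC1)=[CH2:1]>>C[C@:4]1(C2CC2)[C@H:8]2OC(=O)[C@H:7]([CH:3]=[CH:2]2)[CH2:1]1`. The step drawn here, read from left to right, is a Diels-Alder reaction of a 2-pyrone with an alkene. C7-C1 forms, joining a ring carbon of the pyrone to the methylene end of the alkene. C8-C4 forms, joining the ring carbon on the other side of the pyrone to the substituted end of that alkene. Nothing comes apart outright, but the double bonds shift. C1-C4 drops to a single bond. In the ring, C7-C3 drops to a single bond, C2-C8 drops to a single bond, and C3-C2 rises to a double bond.

On the left stand two molecules. The pyrone `O=c1[cH:7][cH:3][cH:2][cH:8]o1` is a six-membered ring of five carbons and one oxygen, with a carbonyl group on the carbon next to that oxygen. The alkene `[CH2:1]=[C:4](C)C1CC1` is a small hydrocarbon with a terminal double bond. As for what sits at the reacting atoms, C7 carries the carbonyl carbon, C8 carries the ring oxygen, C1 carries two hydrogens, and C4 carries a methyl group and a cyclopropyl group. On the right stands a single bridged molecule, `C[C@@:4]1(C2CC2)[CH2:1][C@H:7]2[CH:3]=[CH:2][C@@H:8]1OC2=O`, in which C7 and C8 are the bridgeheads. Three bridges span them: the C3-C2 double bond, the ester group, and the C1-C4 unit from the alkene.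

Throughout this class two molecules become one; the geometries, the harmonic frequencies and the energies all come from one level, B3LYP-D3(BJ)/def2-SVP in the gas phase; for both reaction energies the reactant side's energy is taken off the product side's: a difference between the separate, relaxed molecules of the two sides; 298.15 K, every species an ideal gas at 1 atm. A correction of +19.5 kcal/mol leads from this step's reaction energy of -23.6 kcal/mol in electronic energy to -4.1 kcal/mol in free energy. Two molecules end as one, so free motion has turned into vibration: the entropy term alone comes to +16.1 kcal/mol; the rest of the correction, +3.4 kcal/mol, is zero-point energy and thermal enthalpy. Leaving the class aside and counting all 22,021 computed steps in which two molecules become one, none larger than 28 non-hydrogen atoms, around a median of +18.1 kcal/mol, four in five of the corrections lie from +16.1 kcal/mol to +19.7 kcal/mol; for a similar step of a class not counted here: add 18.1 kcal/mol to its electronic reaction energy; margin 2.0 kcal/mol. The margin is too narrow for some kinds of joining, though, whose correction is only about 15 kcal/mol. Within the class, over 317 counted steps, the correction has its median at +18.8 kcal/mol; +18.1 kcal/mol to +19.5 kcal/mol holds four of five; the step told here stands at the upper end of that range. The reaction energy in free energy of a further step of this class is estimated by its electronic reaction energy plus 18.8 kcal/mol, the margin being 0.7 kcal/mol, that range's farthest reach from its median; what the margin covers is the correction's spread, not the error of a reaction energy. On this step, by the count of molecules alone, -23.6 kcal/mol plus 18.1 kcal/mol gives -5.5 kcal/mol, 1.4 kcal/mol from the computed -4.1 kcal/mol: inside the count's margin of 2.0 kcal/mol. The class's rule on this step: -23.6 kcal/mol plus 18.8 kcal/mol gives -4.8 kcal/mol, 0.7 kcal/mol from the computed -4.1 kcal/mol, inside the class's margin of 0.7 kcal/mol; here the class's rule comes nearer.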